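`Fc1c(F)c(F)c([C:4]2=[CH:2][CH:7]=[CH:6][C@H:3]2[SiH3:1])c(F)c1F`

Here Si1-C6 forms and Si1-C3 breaks, and you can read both off the reaction as drawn: `Fc1c(F)c(F)c([C:4]2=[CH:2][CH:7]=[CH:6][C@H:3]2[SiH3:1])c(F)c1F>>Fc1c(F)c(F)c([C:4]2=[CH:3][C@H:6]([SiH3:1])[CH:7]=[CH:2]2)c(F)c1F`. As drawn, from left to right, this step is a [1,5]-sigmatropic shift of a silyl group around a cyclopentadiene ring.

What is the starting molecule? It is a cyclopentadiene: a five-membered carbon ring with two carbon-carbon double bonds, one between C4 and C2 and one between C7 and C6. Follow the ring round and you pass C4, C2, C7, C6 and C3, and then you are back at C4. C3 is the saturated ring carbon. It bears a hydrogen and the silyl group, attached through Si1, and that silicon carries three hydrogens of its own. What sits on the other ring atoms? C2, C7 and C6 each bear one hydrogen. C4 bears a pentafluorophenyl group, a benzene ring with fluorine on all five remaining positions. Note where the two substituted carbons lie: C4 is next to C3, whose other ring neighbour is C6.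

Which bonds change at silicon? Si1-C3 breaks and Si1-C6 forms, so the silyl group leaves C3 for the adjacent carbon C6. And the double bonds of the ring? C3-C4 rises to a double bond, and C7-C2 rises to a double bond. C6-C7 drops to a single bond, and C2-C4 drops to a single bond.

What do you have in the product? A cyclopentadiene once again, its saturated ring carbon now C6, which bears the silyl group and a hydrogen. C3 in the reactant and C6 in the product are both drawn with a defined configuration.

Counted from the reactant at its lowest located minimum: electronic energies, gas phase, geometries from B3LYP-D3(BJ)/def2-SVP throughout. Between B3LYP/def2-SVP and B3LYP-D3(BJ)/def2-SVP this step's barrier moves by +0.5 kcal/mol: from 14.3 kcal/mol to 14.8 kcal/mol. Its class, 212 steps computed alike, has a median of -0.4 kcal/mol for that change, with eight of ten from -1.1 kcal/mol to +0.4 kcal/mol: this step lies over the upper end of that span. Between B3LYP/def2-SVP and B3LYP-D3(BJ)/def2-SVP the class's median move is small, -0.4 kcal/mol: on a next step of this class computed alike it is the allowance that counts: 0.8 kcal/mol around the barrier at B3LYP/def2-SVP with the median added, as in eight of ten or more of these steps. Held against this step: the sum, 13.9 kcal/mol, lies 0.9 kcal/mol from the barrier at B3LYP-D3(BJ)/def2-SVP, 14.8 kcal/mol: outside the allowance.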